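The forecaster saw the structures, the bonds that change, the level and the medium. It saw no number from the calculation. I begin where it began, with the drawn molecules. Partner A is `[S-:1][N+:5]#[C:4]c1ccccc1`, which bears S1, C4 and N5, and partner B is `[CH2:9]=[CH:6]OC`, which bears C6 and C9. Partner A has a phenyl ring attached to C4. C4 is triple-bonded to N5, and N5 is bonded to S1. N5 carries the formal plus charge and S1 the formal minus charge. Partner B has its methoxy group on C6, and C9 is the methylene end of the double bond. The drawn product has a five-membered ring. Its ring atoms are S1, N5, C4, C6 and C9. So two bonds form: C4-C6 and S1-C9. C4-N5 is drawn triple on the left and double on the right. C6-C9 drops to a single bond. That fixes the skeleton, and I commit to it.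

Now the forecaster's reasoning, in brief. The forecaster judged partner A a fragile dipole, high in energy. It thought the methoxy alkene a good match for that dipole, with a small gap between the partners. It thought the phenyl group on C4 would temper the reactivity slightly. It reasoned its way from these points to a figure for the barrier. The forecaster pictured sulfur as large and soft, with long bonds. It expected the S1-C9 contact at the transition state to stand beyond a carbon-carbon contact. It expected C4-C6 to be the shorter of the two contacts. The forecaster argued that turning a linear dipole and a double bond into a ring should release much energy. It concluded that the transition state would be early, toward the reactant side.

I turn to the calculation now, one question at a time. How many stages does the path have? The path runs in one stage. Next comes the contact between the two carbons. The optimised structure has C4-C6 at 2.19 Å at the transition state. The forecast of 2.25 Å for C4-C6 was 0.06 Å too long, which counts as a hit. I move to the sulfur end and write down S1-C9 at 2.65 Å. The forecast of 2.65 Å for S1-C9 was exactly right, which counts as a hit. For scale I take the finished ring, which has C4-C6 at 1.54 Å at the product end of the path and S1-C9 at 1.84 Å.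

How far have the bonds come? Bond orders are Wiberg bond orders in the IAO basis and charges are IAO charges, at B3LYP-D3(BJ)/def2-SVP. For the forming bonds I take C4-C6 with a bond order of 0.33 at the transition state and S1-C9 with a bond order of 0.30. For the old multiple bonds I take C4-N5 with a bond order of 2.07 and C6-C9 with a bond order of 1.54. C4-C6 has made 34% of its change in bond order, and S1-C9 has made 31% of its change in bond order. The two forming bonds have made 32% of their change in bond order on average. Now I settle the position on the path. The blind forecast that the transition state would be early holds: the transition state is early.

Charges come next, atom by atom. The sulfur atom of partner A carries -0.11 e on S1 at the reactant end of the path and then 0.05 e on S1 at the transition state. The methylene end of partner B carries -0.39 e on C9 at the reactant end of the path and then -0.34 e on C9 at the transition state. I note both and move on.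

Then the frontier orbitals. Which pairing of the two partners has the narrower gap? The gap from the HOMO of partner A to the LUMO of partner B at B3LYP-D3(BJ)/def2-SVP, 6.6 eV, is larger than the gap from the HOMO of partner B to the LUMO of partner A at B3LYP-D3(BJ)/def2-SVP, 4.4 eV.

What does it cost to reach the saddle point? Here I need energies. Energies are given in electronic energy at ωB97M-V/def2-TZVP//B3LYP-D3(BJ)/def2-SVP in the gas phase, unless something else is named, and a barrier is counted from the separated molecules. I split the cost into the price of bending each partner and the attraction between them. The 20.0 kcal/mol of electronic energy to distort partner A, the 7.9 kcal/mol of electronic energy to distort partner B and the electronic interaction energy of -19.6 kcal/mol between them add up to the barrier of 8.3 kcal/mol in electronic energy above the separated molecules at B3LYP-D3(BJ)/def2-SVP in the gas phase.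

I want the end point of the step as well. The calculation has a reaction energy in electronic energy between the separate, relaxed molecules of the two sides at ωB97M-V/def2-TZVP//B3LYP-D3(BJ)/def2-SVP in the gas phase that comes to -47.2 kcal/mol.

One height remains to write down. For this step the computed climb is a barrier of 13.4 kcal/mol in electronic energy above the separated molecules at ωB97M-V/def2-TZVP//B3LYP-D3(BJ)/def2-SVP in the gas phase. The blind forecast of 11.0 kcal/mol for the barrier in electronic energy above the separated molecules at ωB97M-V/def2-TZVP//B3LYP-D3(BJ)/def2-SVP in the gas phase was 2.4 kcal/mol too low.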